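Take the reactant as drawn, `C[Si](C)(C)C/C=[C:9]1/[CH2:5][C:2](=O)[O:4]1`, and read off what sits on the atoms that will react. C9 is a ring carbon with three partners: O4, C5 and, by a double bond, a carbon outside the ring. That outer carbon carries one hydrogen and a methylene group, and the methylene group carries a trimethylsilyl group, so silicon stands three bonds away from C9. Next door, C5 carries two hydrogens, and its only other partners are its ring neighbours C9 and C2. C2 is the carbonyl carbon, with its oxygen doubly bonded, and O4 is the ring oxygen that links C2 to C9. Now write the whole change with its labels: `C[Si](C)(C)C/C=[C:9]1/[CH2:5][C:2](=O)[O:4]1>>C[Si](C)(C)CC=[C:9]=[CH2:5].O=[C:2]=[O:4]`. As drawn, from left to right, this step is a loss of carbon dioxide from a 4-alkylidene beta-lactone to an allene.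

What is the ring? Count around it in the reactant: C9, C5, C2, O4. That makes four atoms, and this is the beta-lactone that the class names. Which bonds go? Two, both in the ring: C5-C2 breaks and O4-C9 breaks. These two bonds share no atom, so the ring comes apart into two fragments, each with two of its atoms.

What becomes of the fragments? One holds C2 and O4. Here C2-O4 rises to a double bond, and C2, which already has its carbonyl oxygen, ends with two double bonds to oxygen in `O=C=O`. The other fragment holds C5 and C9. Here C5-C9 rises to a double bond. The double bond from C9 to the outer carbon stays in place, so C9 ends as the central carbon of the allene `C[Si](C)(C)CC=[C:9]=[CH2:5]`, and C5 becomes its methylene end, still with its two hydrogens.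

And the rest of the molecule? The outer carbon keeps its hydrogen and its methylene group, and the trimethylsilyl group stays where it was drawn. No bond to silicon changes, and no hydrogen moves. No new connection between atoms appears anywhere in the step. Along the path, the lengths to watch are those of C5-C2 and O4-C9, the two bonds that break.

Energies are electronic, at B3LYP-D3(BJ)/def2-SVP in the gas phase, counted from the minimum at the reactant end of the path; how far a bond has come means the share made of its change in Wiberg bond order between the path's two ends. The step has a barrier of 43.4 kcal/mol and a reaction energy of -2.8 kcal/mol. The saddle point has C5-C2 at 1.77 Å (bond order 0.58) and O4-C9 at 2.18 Å (bond order 0.18). 60%: so far, on the mean, the two breaking bonds have come at the saddle point; over 39 steps of the class, computed alike, the median is 61%, and the middle eight tenths run from 60% to 63%: this step lies at the lower edge of that span, within a point of its end. Cut in two at their median reaction energy, -3.5 kcal/mol, these steps stand so: the more downhill half has its saddle points at a median of 62%, the other half at 61%: within a point of each other: in this class the two halves do not part; this step is of the less downhill half. Taken class by class, 159 classes computed alike: the classes' saddle points lie at a median of 26% in the third with the most downhill median reaction energies (-108.0 kcal/mol to -34.6 kcal/mol), 39% in the middle third, 51% in the third at the uphill end (-9.5 kcal/mol to +38.3 kcal/mol); this step's class, at -3.5 kcal/mol, belongs to the last third; for related steps textbooks know this direction, the more downhill the earlier the saddle point, as the Hammond postulate. In 0 of every 100 steps of this step's class the bond that stands in C5-C2's place is further along at the saddle point than the one in O4-C9's, in 97 the other way round; in 3 the two are level or no call can be made; in this step O4-C9 is the further along. A next step of this step's class has 2 points to allow for around the class's median: eight of ten or more of its steps keep within that.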